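Study notes on one step, starting from the drawing: `[BH3-:9][NH3+:8].COC(C[C:1](C)=[O:2])OC>>[BH2:9][NH2:8].COC(C[C@H:1](C)[OH:2])OC`.

The forecaster thought about the carbonyl carbon at once: with a methyl and a methylene group donating electron density, C1 should take up a hydride less eagerly than an aldehyde carbon would. The step drawn here, read from left to right, is a transfer of two hydrogens from an amine borane to a carbonyl group. Partner A is `[BH3-:9][NH3+:8]`, which bears H8, H9, N8 and B9, and partner B is `COC(C[C:1](C)=[O:2])OC`, which bears C1 and O2.

Reading the drawing on the left: B9 and N8 are bonded to each other, with a formal minus charge on boron and a formal plus charge on nitrogen. B9 carries three hydrogens, H9 among them, and N8 carries three, H8 among them. C1 is bonded to a methyl group, to O2 by a double bond, and to a methylene that leads on to a carbon bearing two methoxy groups. On the right, C1 carries the former H9 and O2 carries the former H8. Two bonds form, H9-C1 and H8-O2, and two break, H8-N8 and B9-H9, while C1-O2 drops to a single bond.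

The forecaster expected a quite hydridic boron hydride, with the positively charged nitrogen right next to it. The acetal oxygens were thought to be too remote to bind boron, and they should ease hydride acceptance slightly through the methylene. The forecaster argued that the step should be strongly exothermic, but that it would still have to pay for breaking a strong boron-hydrogen bond and for pyramidalizing the carbonyl carbon. For an unactivated dialkyl ketone and a neutral amine borane it guessed a barrier from those costs. The forecaster pictured B9-H9 clearly stretched and H9-C1 partly formed at the transition state. It expected that transition state to be central, midway along the hydride coordinate, neither early nor late.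

Now the calculation. The path runs in one stage. The optimised structure has a single imaginary frequency of 918i cm-1. Four bonds share the motion in that mode. H9-C1 makes up 32% of the stretching of the four forming and breaking bonds in the imaginary mode, and H8-O2 makes up 30% of the stretching of the four forming and breaking bonds in the imaginary mode. For the two bonds that break, H8-N8 makes up 24% of the stretching of the four forming and breaking bonds in the imaginary mode, and B9-H9 makes up 14% of the stretching of the four forming and breaking bonds in the imaginary mode.

Then the geometry, one hydrogen at a time. H9 travels from B9 to C1. Its new bond on carbon has H9-C1 measuring 1.11 Å at the product end of the path and H9-C1 measuring 1.41 Å at the transition state. The forecast of 1.48 Å for H9-C1 was 0.07 Å too long, which counts as a hit. Its old bond on boron shows B9-H9 measuring 1.23 Å at the reactant end of the path and then B9-H9 measuring 1.35 Å at the transition state. The forecast of 1.38 Å for B9-H9 was 0.03 Å too long, which counts as a hit. H8 travels from N8 to O2. On nitrogen it shows H8-N8 measuring 1.04 Å at the reactant end of the path and then H8-N8 measuring 1.18 Å at the transition state. On oxygen the calculation has H8-O2 measuring 1.31 Å and then H8-O2 measuring 0.97 Å at the product end of the path.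

How far have the bonds come in electronic terms? By bond order is meant the Wiberg bond order in the IAO basis, by charge the IAO charge, at B3LYP-D3(BJ)/def2-SVP. Across the two forming bonds, the bond order of H9-C1 at the transition state, 0.40, is larger than that of H8-O2, 0.33. The bond order of H8-N8 at the transition state, 0.56, and that of B9-H9, 0.53, are about the same. The bonds between heavy atoms show C1-O2 with a bond order of 1.33 at the transition state and B9-N8 with a bond order of 0.92. For H9, H9-C1 stands at 43% of its change in bond order, and B9-H9 stands at 45% of its change in bond order. B9-H9 and H9-C1 are about equally far along at the transition state. For H8, H8-O2 stands at 33% of its change in bond order at the transition state, and H8-N8 stands at 32% of its change in bond order. At the transition state, H8-O2 and H8-N8 are about equally far along. The four forming and breaking bonds have made 38% of their change in bond order on average at the transition state, with a synchronicity of 0.90 at the transition state. The blind forecast that the transition state would be central does not hold: this is an early transition state.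

Charge shifts between the partners as well. Partner A has given up 0.23 e of charge at the transition state, and partner B has taken up 0.23 e of charge at the transition state. On boron the calculation has -0.36 e on B9 at the reactant end of the path and then -0.17 e on B9 at the transition state. Oxygen goes with -0.42 e on O2 at the reactant end of the path and then -0.55 e on O2 at the transition state.

Last come the energies. Barriers are counted from the separated molecules; unless something else is named they are given in electronic energy, in the gas phase, at ωB97M-V/def2-TZVP//B3LYP-D3(BJ)/def2-SVP. Between the two sides the calculation gives a -20.9 kcal/mol reaction energy in electronic energy between the separate, relaxed molecules of the two sides at ωB97M-V/def2-TZVP//B3LYP-D3(BJ)/def2-SVP in the gas phase. Both partners pay a price in shape on the way up. The electronic distortion energy of partner A at B3LYP-D3(BJ)/def2-SVP in the gas phase, 22.7 kcal/mol, is larger than that of partner B, 15.3 kcal/mol. Against that stands an electronic interaction energy of -37.0 kcal/mol between the two distorted partners at the transition state at B3LYP-D3(BJ)/def2-SVP in the gas phase. The climb itself is next. A cross-check comes out as a barrier of 5.5 kcal/mol in electronic energy above the separated molecules at ωB97X-D/6-311+G(d,p)//B3LYP-D3(BJ)/def2-SVP in the gas phase. The reference figure is a barrier of 7.1 kcal/mol in electronic energy above the separated molecules at ωB97M-V/def2-TZVP//B3LYP-D3(BJ)/def2-SVP in the gas phase. The blind forecast of 25.0 kcal/mol for the barrier in electronic energy above the separated molecules at ωB97M-V/def2-TZVP//B3LYP-D3(BJ)/def2-SVP in the gas phase was 17.9 kcal/mol too high.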